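Groups first: in `CC(C)(C)OC(=O)[C@H:5](C)[C:1](=O)[N:6]=[N+:8]=[N-:7]` the carbonyl carbon C1 sits between C5 and the azide chain, and C5 carries a methyl group, one hydrogen and the tert-butyl ester group. The right-hand side holds two molecules, `CC(C)(C)OC(=O)[C@H:5](C)[N:6]=[C:1]=O` and `[N:8]#[N:7]`. The step drawn here, read from left to right, is a Curtius rearrangement.

The left-hand molecule is an acyl azide: C1 has its carbonyl oxygen, a single bond to C5 and a single bond to N6. The azide chain runs N6, N8, N7, with a formal plus charge on N8 and a formal minus charge on N7. On the right, one molecule is an isocyanate, where N6 stands on C5 and C1 has a double bond to N6 and a double bond to its oxygen. The other molecule is dinitrogen, made of N8 and N7 alone. New on the product side is C5-N6. Gone are C5-C1 and N6-N8. C5 passes from C1 to N6. C1-N6 rises to a double bond, and N8-N7 rises to a triple bond. In the product, N6 has two neighbours, C5 and C1, and C1 has two, N6 and the oxygen.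

The energies are electronic, in the gas phase; both levels are run on one set of geometries, from B3LYP-D3(BJ)/def2-SVP; each reaction energy is taken between the separate, relaxed molecules of the two sides. This step's reaction energy reads -45.0 kcal/mol at B3LYP-D3(BJ)/def2-SVP and -54.7 kcal/mol at ωB97M-V/def2-TZVP: the reaction energy shifts by -9.7 kcal/mol. Within the class, over 224 counted steps, shifts run from -9.6 kcal/mol to -8.6 kcal/mol in eight cases of ten, with a median of -9.1 kcal/mol; this step, one of those counted, lies under that span. For a further step of this class, its reaction energy at B3LYP-D3(BJ)/def2-SVP less 9.1 kcal/mol stands for the one at ωB97M-V/def2-TZVP, with a margin of 0.5 kcal/mol, as far as that span reaches from the median; it is the shift's spread that the margin measures: how near either level comes to the true value is another matter. On this step: -45.0 kcal/mol less 9.1 kcal/mol gives -54.1 kcal/mol, where ωB97M-V/def2-TZVP gives -54.7 kcal/mol; 0.6 kcal/mol apart, outside the margin.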